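A: Begin with what the forecaster could see. It had the drawn reactant `C[CH2:9][C:7](=O)[C@@H:8](N)[CH:5]=O`, the two drawn products `N[CH:8]=[C:7]=O` and `C[CH2:9][CH:5]=O`, the list of changing bonds, and the level and medium. It had no energy, no length and no bond order from any calculation.

B: Then read the drawing to me.

A: C9 is the methylene carbon of the ethyl group and is bonded to the ketone carbon C7. C7 is bonded to C8, which carries the amino group. C8 is bonded to the aldehyde carbon C5. The C9-C7 bond breaks, the C8-C5 bond breaks, and the C9-C5 bond forms. One molecule leaves as two.

B: And the reacting atoms?

A: C9, C7, C8 and C5 make a ring of four atoms at the transition state.

B: How did the reasoning toward a barrier run?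

A: The forecaster reasoned that a saturated carbon would have to bridge two carbons at once with a single orbital. It reasoned that an alkyl group would have no pi system to steady a partly bonded state. The forecaster thought the amino group and the aldehyde carbon would help somewhat, but that the tight cycle would keep its cost. The climb was therefore expected to be a hard one.

B: And the geometry?

A: The forecaster pictured a saddle point roughly midway between the two ends. It expected both breaking bonds to be stretched, and it reasoned that C9-C7 should be the more stretched of the two since alkyl transfer would need longer partial bonds.

B: Now the computed structure. Where does C8-C5 start, and where is it at the saddle point?

A: The optimised reactant has a C8-C5 distance of 1.54 Å at the reactant end of the path, and further on the path comes a C8-C5 distance of 1.65 Å at the transition state. The forecast of 1.95 Å for C8-C5 came out 0.30 Å too long.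

B: The other breaking bond?

A: It starts from a C9-C7 distance of 1.51 Å at the reactant end of the path, and the saddle point has a C9-C7 distance of 2.25 Å at the transition state. For this bond, the forecast of 2.10 Å for C9-C7 came out 0.15 Å too short, which counts as a hit.

B: And the new bond?

A: The calculation finds a C9-C5 distance of 1.89 Å, on the way to a C9-C5 distance of 1.50 Å at the product end of the path.

B: Lengths are one measure. How far have the bonds changed electronically?

A: A convention is needed here: the bond orders are of Wiberg's kind, in the IAO basis and the charges are IAO charges, at B3LYP-D3(BJ)/def2-SVP. By that measure C9-C7 has covered 78% of the way to its product bond order at the transition state, while C8-C5 has covered 23% of the way to its product bond order. For the forming bond, C9-C5 has covered 58% of the way to its product bond order.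

B: What of the average?

A: The three forming and breaking bonds have made 53% of their change in bond order on average. On the place of the saddle point, the blind forecast that the transition state would be central holds: the transition state is central.

B: How high is it, then?

A: The convention for energies: barriers are counted from the minimum at the reactant end of the path; unless something else is named they are given in electronic energy, in the gas phase, at ωB97M-V/def2-TZVP//B3LYP-D3(BJ)/def2-SVP. The separation into two fragments costs a reaction energy of 28.6 kcal/mol in electronic energy between the minima at the two ends of the path at ωB97M-V/def2-TZVP//B3LYP-D3(BJ)/def2-SVP in the gas phase. The climb itself comes out as an 83.3 kcal/mol barrier in electronic energy above the minimum at the reactant end of the path at ωB97M-V/def2-TZVP//B3LYP-D3(BJ)/def2-SVP in the gas phase. The blind forecast of 62.0 kcal/mol for the barrier in electronic energy above the minimum at the reactant end of the path at ωB97M-V/def2-TZVP//B3LYP-D3(BJ)/def2-SVP in the gas phase came out 21.3 kcal/mol too low.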